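What changes in `CCC[C:2]1=[C:5](Cl)[CH2:3][N:9]=[N:4][CH2:6]1>>CCC[C:2]([C:5](Cl)=[CH2:3])=[CH2:6].[N:9]#[N:4]`, how high is its barrier, and what allowance does a next step of its class need? The bonds to be broken are C3-N9 and C6-N4; what has to be made is added bond order in C3-C5, C2-C6 and N4-N9, while C5-C2 gives up its double bond. As drawn, from left to right, this step is a retro-Diels-Alder loss of dinitrogen from a 3,6-dihydropyridazine to a diene.

The reactant `CCC[C:2]1=[C:5](Cl)[CH2:3][N:9]=[N:4][CH2:6]1` is a neutral six-membered ring, and going round it one meets C2, C5, C3, N9, N4 and C6. It holds two double bonds, C5-C2 between the two substituted carbons and N4-N9 between the two nitrogens, on opposite sides of the ring. C2 bears the propyl chain and C5 bears the chlorine. C3 and C6 are methylene groups, each bonded to one ring nitrogen: C3, next to C5, holds N9, and C6, next to C2, holds N4. The two nitrogens carry no substituent. As drawn, the two ends of the ring differ, with the chlorine on the carbon beside C3 and the propyl chain on the carbon beside C6.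

Breaking C3-N9 and C6-N4 opens the ring at two places and releases N4 and N9 as one molecule, dinitrogen `[N:9]#[N:4]`, in which N4-N9 is a triple bond. The open chain that remains is the diene `[CH2:3]=[C:5](Cl)[C:2](=[CH2:6])CCC`: C3-C5 and C2-C6 each rise to a double bond, C5-C2 drops to a single bond, and C3 and C6 are now methylene ends.

Electronic energies in the gas phase, barriers from the reactant at its lowest located minimum; both levels on geometries from B3LYP-D3(BJ)/def2-SVP. 11.3 kcal/mol at B3LYP-D3(BJ)/def2-SVP, 14.0 kcal/mol at ωB97M-V/def2-TZVP: this step's barrier moves by +2.7 kcal/mol between the two. For that change the class's median is +3.3 kcal/mol over 326 steps computed alike; eight of ten lie between +2.5 kcal/mol and +4.4 kcal/mol; this step lies inside that span. For a next step of this class computed alike: add the class's median to the barrier at B3LYP-D3(BJ)/def2-SVP and allow for 1.1 kcal/mol: so near the sum came to the barrier at ωB97M-V/def2-TZVP in eight of ten or more of these steps. For this step too the sum came within the allowance: 14.6 kcal/mol, 0.6 kcal/mol from its barrier at ωB97M-V/def2-TZVP.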